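A first look at the drawing, and the first thought that comes with it: `CCS/[CH:9]=[CH:5]/[CH:8]=[CH2:3].FC(F)[CH:2]=[O:7]>>CCS[C@H:9]1[CH:5]=[CH:8][CH2:3][C@@H:2](C(F)F)[O:7]1`. The forecaster thought that the diene would supply four carbons and that the aldehyde would supply its carbon-oxygen double bond. It reasoned that two new sigma bonds would then close a six-membered ring.

The step drawn here, read from left to right, is a hetero-Diels-Alder reaction of a diene with a heterodienophile. Partner A is `[CH2:3]=[CH:8]/[CH:5]=[CH:9]/SCC`, which bears C3, C5, C8 and C9, and partner B is `[O:7]=[CH:2]C(F)F`, which bears C2 and O7.

What can be read off the drawing before anything is computed? In partner A the ethylthio group stands on C9, at one end of the two double bonds, and C3 is the methylene end at the other. In partner B the difluoromethyl group stands on C2, the carbon of the carbonyl group. C3-C2 forms and C9-O7 forms, so a six-membered ring closes. C2-O7 drops to a single bond, C3-C8 and C5-C9 drop to single bonds, and C8-C5 rises to a double bond.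

What should each end of the two molecules be inclined to do? The forecaster reasoned that the lone pairs of the ethylthio group would raise the occupied orbital of the diene. It expected nucleophilic character to gather at the remote terminus C3. The difluoromethyl group should pull electron density away and make C2 a very electrophilic center. C3 should therefore reach for C2, and O7 should drift toward C9.

What should the saddle point look like? The forecaster reasoned that two such mismatched ends would not bond evenly. It pictured the carbon-carbon bond as well advanced and the carbon-oxygen bond as hardly begun. It expected C3-C2 at a typical partial-bond distance and C9-O7 still far out. The forecaster concluded that the transition state should be early because the ring would not yet have the geometry of the product.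

How high should the barrier be? The forecaster reasoned that two molecules combining would pay a large entropic penalty on top of the enthalpic barrier. It concluded that the free energy barrier should carry that penalty.

Where do the two new bonds stand at the saddle point? The calculation places the carbon end at a C3-C2 distance of 1.89 Å at the transition state; the forecast of 2.05 Å for C3-C2 turned out 0.16 Å too long. The oxygen end shows a C9-O7 distance of 2.39 Å. The forecast of 2.70 Å for C9-O7 turned out 0.31 Å too long. For comparison, the path ends with a C3-C2 distance of 1.53 Å at the product end of the path and a C9-O7 distance of 1.41 Å.

How far have the bonds come by that point? By bond order is meant the Wiberg bond order in the IAO basis, by charge the IAO charge, at B3LYP-D3(BJ)/def2-SVP. The two forming bonds carry a bond order of 0.54 for C3-C2 at the transition state and a bond order of 0.18 for C9-O7. C3-C2 has covered 53% of the way to its product bond order, and C9-O7 has covered 18% of the way to its product bond order. On average the two forming bonds stand at 36% of their change in bond order. Along the four-carbon chain the optimised structure has a bond order of 1.42 for C8-C5, a bond order of 1.34 for C3-C8 and a bond order of 1.46 for C5-C9. The carbonyl group shows a bond order of 1.43 for C2-O7. Between the two forming bonds there is a synchronicity of 0.51 at the transition state.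

In what manner does the path run, and where on it does the saddle point lie? Along the path the bonds change in one stage. Along the path C9-O7 lags behind C3-C2. The blind forecast that the transition state would be early holds: the saddle point is early.

Which pair of frontier orbitals faces the other across the smaller distance? The gap from the HOMO of partner A to the LUMO of partner B at B3LYP-D3(BJ)/def2-SVP, 3.7 eV, is smaller than the gap from the HOMO of partner B to the LUMO of partner A at B3LYP-D3(BJ)/def2-SVP, 6.9 eV.

What does the approach cost? What follows is free energy (harmonic, 1 M) at ωB97M-V/def2-TZVP on geometries from B3LYP-D3(BJ)/def2-SVP in the gas phase, with each barrier counted from the separated molecules, wherever nothing else is named. Bending the two molecules into their saddle-point shapes is the price on one side, and the electronic distortion energy of partner A at B3LYP-D3(BJ)/def2-SVP in the gas phase, 19.9 kcal/mol, is larger than that of partner B, 16.7 kcal/mol. On the other side stands an electronic interaction energy of -30.3 kcal/mol between the two distorted partners at the transition state at B3LYP-D3(BJ)/def2-SVP in the gas phase.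

What does the closed ring offer at the end of the path? The ring comes with a reaction energy that comes to -15.3 kcal/mol in free energy (harmonic, 1 M) between the separate, relaxed molecules of the two sides at ωB97M-V/def2-TZVP//B3LYP-D3(BJ)/def2-SVP in the gas phase.

How high is the climb itself? The first figure for it is a barrier that comes to 6.4 kcal/mol in electronic energy above the separated molecules at B3LYP-D3(BJ)/def2-SVP in the gas phase. The second figure is a barrier that comes to 27.7 kcal/mol in free energy (harmonic, 1 M) above the separated molecules at ωB97M-V/def2-TZVP//B3LYP-D3(BJ)/def2-SVP in the gas phase. The blind forecast of 22.0 kcal/mol for the barrier in free energy (harmonic, 1 M) above the separated molecules at ωB97M-V/def2-TZVP//B3LYP-D3(BJ)/def2-SVP in the gas phase turned out 5.7 kcal/mol too low.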